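How high is the barrier of this step, and which bonds change in it?

Start from what is drawn, `CC(C)[C:8]([CH2:6][CH2:1][CH:3]=[CH2:9])=[CH2:2]>>CC(C)[C:8](=[CH2:6])[CH2:2][CH2:9][CH:3]=[CH2:1]`, where an isopropyl group sits on C8 and every other reacting carbon carries hydrogen alone beside its carbon neighbours.

The step drawn here, read from left to right, is a Cope rearrangement.

Now read the reactant along its chain. C8 bears no hydrogen and has three carbon neighbours: the isopropyl group, the methylene end C2, joined to it by a double bond, and the methylene group C6, joined to it by a single bond. From C6 the chain runs through a second methylene group, C1, to C3, a carbon with one hydrogen, and C3 is doubly bonded to the methylene end C9. The molecule is an open-chain diene, with its two double bonds linked through C6 and C1.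

Six carbons react: C2, C8, C6, C1, C3 and C9. C9-C2 forms and joins the two ends of the diene. C1-C6 breaks, the single bond between the two methylene groups of the chain. C3-C1 rises to a double bond, and C6-C8 rises to a double bond. C9-C3 drops to a single bond, and C8-C2 drops to a single bond. At the saddle point the six reacting atoms form a ring, a chair.

In the product, C6 and C1 are the methylene ends, C2 and C9 are the linked methylene groups, and C8 still bears the isopropyl group. Written without labels, the product is `C=CCCC(=C)C(C)C` and the reactant is `C=CCCC(=C)C(C)C`: one and the same constitution, with the labelled atoms in exchanged places.

Barriers from the reactant at its lowest located minimum, in electronic energy, in the gas phase, on geometries optimised at B3LYP-D3(BJ)/def2-SVP.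

This step's barrier is 35.7 kcal/mol at B3LYP/def2-SVP and 33.2 kcal/mol at B3LYP-D3(BJ)/def2-SVP: it moves by -2.5 kcal/mol.

That move has a median of -2.6 kcal/mol in its class (506 steps computed alike) and runs from -5.0 kcal/mol to -1.6 kcal/mol in eight of ten: this step lies inside that span.

What to allow for on a next step of this class computed alike: 2.4 kcal/mol around the barrier at B3LYP/def2-SVP with the class's median added, as in eight of ten or more of these steps.

This step's own sum, 33.1 kcal/mol, misses its barrier at B3LYP-D3(BJ)/def2-SVP by 0.1 kcal/mol: within the allowance.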